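Bonds to make and break, as labelled in `Cc1ccc(/[CH:1]=[CH:7]/[CH:2]=[CH:5]\[CH:6]=[CH2:3])cc1>>Cc1ccc([C@H:1]2[CH2:3][CH:6]=[CH:5][CH:2]=[CH:7]2)cc1`: C3-C1 is the one new bond, and every other change is a shift of bond order along the chain. As drawn, from left to right, this step is a 6 pi electrocyclic ring closure.

Notes to self on the left side. The reactant is an open chain of six carbons, in the atom order C1, C7, C2, C5, C6, C3. Double bonds are drawn at C7-C1, C5-C2 and C3-C6, and single bonds at C2-C7 and C6-C5, so this is a conjugated triene. Its two chain ends are C1 and C3, and these are the atoms that get joined.

What sits on them? C3 is a plain methylene end: two hydrogens, plus its link to C6. C1 is the substituted end: one hydrogen and a para-tolyl group, attached through a carbon of the benzene ring, with the methyl group at the para position of that ring. The inner atoms C7, C2, C5 and C6 each carry one hydrogen and no other group. So the para-tolyl group is the one substituent on the chain, and it stands directly on a reacting atom. The neighbour of C3, which is C6, bears hydrogen alone.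

Double-bond geometry as drawn: at C7-C1, the para-tolyl group and C2 are trans. At C5-C2, C7 and C6 are cis. C3 has two hydrogens, so C3-C6 needs no such label.

Now the right side. The chain has become a six-membered ring, running C1, C3, C6, C5, C2, C7 and back to C1. It is a cyclohexadiene with the para-tolyl group on C1, and it is an isomer of the reactant.

Bond by bond, going round the ring: C3-C1 forms and closes the ring. C7-C1 drops to a single bond. C2-C7 rises to a double bond. C5-C2 drops to a single bond. C6-C5 rises to a double bond. C3-C6 drops to a single bond. The product's two double bonds are therefore C2-C7 and C6-C5, linked through C5-C2. C3 is now a ring methylene. C1 is a stereocentre with four different neighbours: hydrogen, the para-tolyl group, C3 and C7.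

Counted from the minimum at the reactant end of the path, the energies are electronic, at B3LYP-D3(BJ)/def2-SVP in the gas phase; how far a bond has come is measured by the share made of its change in Wiberg bond order from end to end of the path. The barrier comes to 19.0 kcal/mol, the reaction energy to -19.0 kcal/mol. The saddle point has C3-C1 at 2.28 Å (bond order 0.40). There the forming bond has come 39% of its way; in its class, 174 steps computed alike, the median is 40% and eight of ten lie between 37% and 41%: this step lies inside that span. These steps split at their median reaction energy, -22.7 kcal/mol: the more downhill half has its saddle points at a median of 41%, the other half at 39%: 2 points apart, the more downhill half the further along, but step by step the tie is weak (a correlation of -0.45 between reaction energy and progress; short of -0.50): in this class the two halves do not part clearly; this step is of the less downhill half. Three classes, computed alike and ordered by their median reaction energies, each with that median and, behind it, the median of how far the bonds have come at its saddle points: a Diels-Alder reaction, 3,848 steps: -34.9 kcal/mol, 35%; this step's class, 174 steps: -22.7 kcal/mol, 40%; a [2+2] cycloreversion of a beta-lactam to an alkene and an isocyanate, 34 steps: +13.8 kcal/mol, 66%. On a next step of this step's class allow for 3 points to either side of the class's median: eight of ten or more of its steps lie within that.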